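From the labelled reaction `C[C:9]#[N+:1][S-:8].N#CC/[N:7]=[CH:4]/c1ccccc1>>C[C:9]1=[N:1][S:8][N:7](CC#N)[C@@H:4]1c1ccccc1`, the bonds to be made are C9-C4 and S8-N7. As drawn, from left to right, this step is a 1,3-dipolar cycloaddition of a nitrile sulfide to an imine. This way round is one of two ways in which these two partners could add; calculation alone does not settle which way such partners take in an experiment. The left side holds two separate molecules. The nitrile sulfide `C[C:9]#[N+:1][S-:8]` has the atoms C9, N1 and S8 in a chain, with a methyl group on C9. C9-N1 is drawn as a triple bond, N1 carries a formal positive charge, and the terminal S8 carries a formal negative charge. The imine `N#CC/[N:7]=[CH:4]/c1ccccc1` has its double bond between C4 and N7. C4 bears one hydrogen and a phenyl ring, and N7 bears a cyanomethyl group. The right side holds one molecule, `C[C:9]1=[N:1][S:8][N:7](CC#N)[C@@H:4]1c1ccccc1`, with a five-membered ring of C9, N1, S8, N7 and C4 and no formal charges. Every atom of the two reactants stands in this product, and no bond is gone outright. C9-C4 is a new bond from the methyl-bearing carbon of the nitrile sulfide to the imine carbon. S8-N7 is a new bond from the terminal sulfur to the imine nitrogen. C4-N7 drops to a single bond. C9-N1 is drawn as a double bond in the ring, the one double bond that the ring contains. C4 now carries four different substituents, namely hydrogen, the phenyl ring, C9 and N7, and it is drawn as a stereocentre of one configuration. N7 is bonded to three atoms: C4, S8 and the methylene carbon of the cyanomethyl group. C9 is bonded to the methyl carbon, N1 and C4. The geometries come from B3LYP-D3(BJ)/def2-SVP and stay the same at both levels; a reaction energy is the difference between the separate, relaxed molecules of the two sides; all energies are electronic energies in the gas phase. The reaction energy of this step is -25.4 kcal/mol at M06-2X/def2-TZVP, -31.5 kcal/mol at ωB97M-V/def2-TZVP; the shift is -6.1 kcal/mol. In this class, with 71 steps counted, the shift has its median at -4.5 kcal/mol; -5.2 kcal/mol to -3.7 kcal/mol holds eight of ten; this step is not among those counted; it lies under that span. As to a further step of the class, the reaction energy at ωB97M-V/def2-TZVP is estimated as the one at M06-2X/def2-TZVP less 4.5 kcal/mol; 0.8 kcal/mol is the margin, that span's farthest reach from its median; such a margin covers the move from one level to the other and says nothing of the error left at the second. On this step: -25.4 kcal/mol less 4.5 kcal/mol gives -29.9 kcal/mol; the value computed at ωB97M-V/def2-TZVP is -31.5 kcal/mol; the difference, 1.6 kcal/mol, is outside the margin; the rule aside, 6.1 kcal/mol separates the value at M06-2X/def2-TZVP from the value at ωB97M-V/def2-TZVP.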